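Start with what the drawing gives. In `C1CC1[N+:1](=[CH2:8])[O-:9]` N1 carries the formal positive charge and the cyclopropyl group, with a double bond to C8 and a single bond to O9, the formally negative oxygen. C8 is a bare methylene end: two hydrogens, no substituent. In `c1ccc(C[C:2]#[CH:4])nc1` C4 holds one hydrogen at the end of the triple bond. C2 holds a methylene group that links to a pyridine ring, attached at the ring carbon next to the ring nitrogen.

Each partner has two different reacting ends, so two pairings exist. Both close a five-membered ring with N1 and O9 bonded to each other. One pairing is `C1CC1[N+:1](=[CH2:8])[O-:9].c1ccc(C[C:2]#[CH:4])nc1>>c1ccc(C[C:2]2=[CH:4][CH2:8][N:1](C3CC3)[O:9]2)nc1`: C8-C4 forms and O9-C2 forms. That gives `[CH:4]1=[C:2](Cc2ccccn2)[O:9][N:1](C2CC2)[CH2:8]1`, with C2 and its side chain bonded to the ring oxygen, and this is the substituted carbon at oxygen path. The other pairing is `C1CC1[N+:1](=[CH2:8])[O-:9].c1ccc(C[C:2]#[CH:4])nc1>>c1ccc(C[C:2]2=[CH:4][O:9][N:1](C3CC3)[CH2:8]2)nc1`: C8-C2 forms and O9-C4 forms. That gives `[CH:4]1=[C:2](Cc2ccccn2)[CH2:8][N:1](C2CC2)[O:9]1`, with C2 and its side chain bonded to the ring methylene carbon, and this is the substituted carbon at carbon path. In both products C8-N1 drops to a single bond, and the two alkyne carbons stay joined by a double bond in the ring.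

What would one guess from the structures alone? The forecaster reasoned that the pyridine ring would act mainly as an alkyl substituent, being one carbon removed from the triple bond. It reasoned, mistakenly, that the occupied orbital of the nitrone would have its largest lobe on C8, when in a nitrone that lobe is on the oxygen. It reasoned that the empty orbital of the alkyne would have its largest lobe on C4. The forecaster thought that this pairing of lobes would favour C8-C4 and leave O9 to bond to C2. The forecaster argued that C8 would have to approach the substituted carbon on the other path, in the tighter of the two closing contacts. The forecaster expected that the substituted carbon at oxygen path would have the lower barrier.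

Here the level is ωB97M-V/def2-TZVP//B3LYP-D3(BJ)/def2-SVP in the gas phase, energies are told in electronic energy and a barrier is measured from the separated molecules, save where something else is named. The blind forecast that the substituted carbon at oxygen path would have the lower barrier does not hold: the barrier in electronic energy above the separated molecules at ωB97M-V/def2-TZVP//B3LYP-D3(BJ)/def2-SVP in the gas phase on the substituted carbon at oxygen path, 13.3 kcal/mol, and that on the substituted carbon at carbon path, 14.0 kcal/mol, are about the same. Put as a single gap, the barrier in electronic energy above the separated molecules at ωB97M-V/def2-TZVP//B3LYP-D3(BJ)/def2-SVP in the gas phase of the substituted carbon at carbon path and that of the substituted carbon at oxygen path lie 0.7 kcal/mol apart, which counts as about the same. The substituted carbon at oxygen path and the substituted carbon at carbon path lie too close to name a winner.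

Now the two saddle points, where the reacting atoms form a ring of five atoms on each path. The transition state is early in both paths. For what comes next, by bond order is meant the Wiberg bond order in the IAO basis, by charge the IAO charge, at B3LYP-D3(BJ)/def2-SVP. The two paths are about the same in the mean share of their change in bond order that the two forming bonds have made and the charge on C8, all at the transition state.

What differs, then? How evenly the two new bonds are made comes first: the synchronicity at the transition state of the substituted carbon at carbon path, 0.90, is larger than that at the transition state of the substituted carbon at oxygen path, 0.80. O9 is the atom to compare directly, and here the charge on O9 at the transition state of the substituted carbon at oxygen path, -0.47 e, is more negative than that at the transition state of the substituted carbon at carbon path, -0.43 e. The alkyne carbons swap partners between the paths, so they get read one path at a time. The substituted carbon at oxygen path has a charge of -0.26 e on C4 at the transition state of the substituted carbon at oxygen path and a charge of 0.02 e on C2. The substituted carbon at carbon path has a charge of -0.08 e on C2 at the transition state of the substituted carbon at carbon path and a charge of -0.17 e on C4.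

At the product end, the reaction energy in electronic energy between the separate, relaxed molecules of the two sides at ωB97M-V/def2-TZVP//B3LYP-D3(BJ)/def2-SVP in the gas phase on the substituted carbon at carbon path, -49.8 kcal/mol, is higher than that on the substituted carbon at oxygen path, -52.1 kcal/mol. A last check on the barriers: the barrier in electronic energy above the separated molecules at B3LYP-D3(BJ)/def2-SVP in the gas phase on the substituted carbon at oxygen path, 7.5 kcal/mol, and that on the substituted carbon at carbon path, 8.4 kcal/mol, are about the same.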